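The bonds to be made and broken, named by their atom labels, are what you look for in `CC[C:3]#[N+:6][CH2-:7].CC(=O)[C:5]#[CH:2]>>CC[C:3]1=[N:6][CH2:7][CH:2]=[C:5]1C(C)=O`. As drawn, from left to right, this step is a 1,3-dipolar cycloaddition of a nitrile ylide to an alkyne. Two bonds form, C3-C5 and C7-C2. And which bond breaks? None does, as drawn. C5-C2, triple in the alkyne, drops to a double bond. The carbon-nitrogen triple bond of the ylide appears as a double bond in the product. What stands on the left? The ylide, `[CH2-:7][N+:6]#[C:3]CC`, is a chain of three atoms, C3, N6 and C7. N6 carries the formal positive charge, and C7, a methylene end, carries the formal negative charge. C3 bears an ethyl group. Its partner, `[CH:2]#[C:5]C(C)=O`, is a terminal alkyne: C2 carries one hydrogen and C5 an acetyl group. And on the right? The product, `CC[C:3]1=[N:6][CH2:7][CH:2]=[C:5]1C(C)=O`, has one ring of five atoms, four carbons and one nitrogen, and it has no formal charges. Round that ring you meet C3, N6, C7, C2 and C5 in turn. C7 is the ring carbon with two hydrogens and no double bond. The ethyl group on C3 and the acetyl group on C5 stand on neighbouring ring atoms. A reaction energy is the difference between the separate, relaxed molecules of the two sides; both levels are run on one set of geometries, from B3LYP-D3(BJ)/def2-SVP; the comparison is of electronic energies in the gas phase. At B3LYP-D3(BJ)/def2-SVP this step's reaction energy is -98.5 kcal/mol; at ωB97M-V/def2-TZVP it is -101.3 kcal/mol; that is a shift of -2.8 kcal/mol. Within the class, over 296 counted steps, the median shift is -2.9 kcal/mol, with eight of ten between -4.5 kcal/mol and -2.2 kcal/mol; this step, one of those counted, lies inside that span. With a further step of this class in hand, take 2.9 kcal/mol off its reaction energy at B3LYP-D3(BJ)/def2-SVP to estimate the one at ωB97M-V/def2-TZVP, allowing 1.6 kcal/mol, as far as that span reaches from the median; the margin is on the shift between the two levels alone, not on how accurate either level is. On this step: -98.5 kcal/mol less 2.9 kcal/mol gives -101.4 kcal/mol; the calculation at ωB97M-V/def2-TZVP has -101.3 kcal/mol; the difference, 0.1 kcal/mol, is inside the margin.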